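How high is the barrier of the step below at three levels of theory, and how far does it shift between them? In `C[N-:2][N+:8]#[C:5]c1ccc(F)cc1`, a methyl group sits on N2, which bears the formal negative charge. N2 is bonded to N8, which bears the formal positive charge, and N8 is triple-bonded to C5, the carbon that carries the fluorophenyl ring. In `[CH:4]#[C:6]COC`, C6 carries the methoxymethyl group, while the terminal carbon C4 carries a hydrogen. The reaction as drawn is `C[N-:2][N+:8]#[C:5]c1ccc(F)cc1.COC[C:6]#[CH:4]>>COC[c:6]1[c:5](-c2ccc(F)cc2)[n:8][n:2](C)[cH:4]1`. The drawing has two new bonds. C5-C6 forms between the aryl-bearing carbon and the substituted alkyne carbon, and N2-C4 forms between the methylated nitrogen and the terminal alkyne carbon. The product has a five-membered ring with both nitrogens in it. As drawn, from left to right, this step is a 1,3-dipolar cycloaddition of a nitrile imine to an alkyne.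

At the saddle point, C5, C6, C4, N2 and N8 form a ring of five atoms. This saddle point and the minima on both sides were optimised at B3LYP-D3(BJ)/def2-SVP, and each other level named below is a single point on those geometries. What height does the saddle point have, what energy separates the two sides, and what does each other level give for these quantities? Throughout, energies are given in electronic energy at B3LYP-D3(BJ)/def2-SVP in the gas phase, unless something else is named, and a barrier is counted from the separated molecules. The step has a 2.7 kcal/mol barrier in electronic energy above the separated molecules at B3LYP-D3(BJ)/def2-SVP in the gas phase. The balance between the two sides is a reaction energy in electronic energy between the separate, relaxed molecules of the two sides at B3LYP-D3(BJ)/def2-SVP in the gas phase that comes to -115.1 kcal/mol.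

The next level to take is M06-2X/6-31G(d). The single point there brings a 4.7 kcal/mol barrier in electronic energy above the separated molecules at M06-2X/6-31G(d)//B3LYP-D3(BJ)/def2-SVP in the gas phase. For the two sides, the same single points yield a reaction energy in electronic energy between the separate, relaxed molecules of the two sides at M06-2X/6-31G(d)//B3LYP-D3(BJ)/def2-SVP in the gas phase that comes to -120.2 kcal/mol. Set against the level of the geometries, going from B3LYP-D3(BJ)/def2-SVP to M06-2X/6-31G(d)//B3LYP-D3(BJ)/def2-SVP, in electronic energy in the gas phase, raises the barrier, counted from the separated molecules, by 2.0 kcal/mol.

The remaining level is PBE0-D3(BJ)/def2-SVP. Its single point brings a 2.4 kcal/mol barrier in electronic energy above the separated molecules at PBE0-D3(BJ)/def2-SVP//B3LYP-D3(BJ)/def2-SVP in the gas phase. For the two sides, the calculation arrives at a reaction energy in electronic energy between the separate, relaxed molecules of the two sides at PBE0-D3(BJ)/def2-SVP//B3LYP-D3(BJ)/def2-SVP in the gas phase that comes to -126.2 kcal/mol. Set against the level of the geometries once more, going from B3LYP-D3(BJ)/def2-SVP to PBE0-D3(BJ)/def2-SVP//B3LYP-D3(BJ)/def2-SVP, in electronic energy in the gas phase, moves the barrier, counted from the separated molecules, by 0.3 kcal/mol, which counts as about the same. Outside that comparison, ωB97M-V/def2-TZVP, which benchmarks usually find more accurate, gives this step a reaction energy of -115.8 kcal/mol on the same geometries.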